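At first sight of the structures the forecaster judged that the nitrogen compound would be a highly reactive and high-energy dipole. The step in question is `C[N+:6](=[CH2:8])[CH2-:3].FC(F)(F)C[C:9]#[CH:4]>>C[N:6]1[CH2:8][CH:4]=[C:9](CC(F)(F)F)[CH2:3]1`. As drawn, from left to right, this step is a 1,3-dipolar cycloaddition of an azomethine ylide to an alkyne. Partner A is `[CH2:8]=[N+:6]([CH2-:3])C`, which bears C3, N6 and C8, and partner B is `[CH:4]#[C:9]CC(F)(F)F`, which bears C4 and C9.

The drawing alone settles which bonds are at stake. Two bonds form, C8-C4 and C3-C9, and a ring of five atoms that holds N6 closes. C8-N6 drops to a single bond, and C4-C9 drops to a double bond. N6 carries a methyl group on both sides of the arrow. C4 carries a hydrogen, and C9 carries a methylene linked to the trifluoromethyl group.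

The forecaster reasoned that this substituent would exert only a weak pull through the sigma framework. The alkyne should therefore be essentially unactivated. The reactive dipole should keep the barrier low, and the plain alkyne should keep it from being very low. The forecaster concluded that the barrier in electronic energy would lie between these limits. The forecaster reasoned that two new sigma bonds in place of pi bonds would make the step strongly exothermic. A step of this kind should have an early transition state with long forming bonds. The forecaster reasoned that C4 would be the more accessible alkyne carbon, and it thought that C9 would suffer from its substituent. It concluded that C8-C4 should be slightly shorter than C3-C9.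

For the calculation, unless something else is named, an energy here is an electronic energy at ωB97M-V/def2-TZVP on geometries from B3LYP-D3(BJ)/def2-SVP in the gas phase and a barrier is counted from the separated molecules. From the two molecules on the left to the ring on the right, the calculation gives a reaction energy of -89.3 kcal/mol in electronic energy between the separate, relaxed molecules of the two sides at ωB97M-V/def2-TZVP//B3LYP-D3(BJ)/def2-SVP in the gas phase. On the way to that ring the step meets a 2.7 kcal/mol barrier in electronic energy above the complex of the two partners at ωB97M-V/def2-TZVP//B3LYP-D3(BJ)/def2-SVP in the gas phase. That same saddle point carries a -1.6 kcal/mol barrier in electronic energy above the separated molecules at ωB97M-V/def2-TZVP//B3LYP-D3(BJ)/def2-SVP in the gas phase. The blind forecast of 9.0 kcal/mol for the barrier in electronic energy above the separated molecules at ωB97M-V/def2-TZVP//B3LYP-D3(BJ)/def2-SVP in the gas phase came out 10.6 kcal/mol too high. The separated molecules first bind to a complex that lies 4.3 kcal/mol below them; the saddle point lies above that complex and below the separated molecules: hence the minus sign.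

What does it cost to reshape the two molecules? On that question, the electronic distortion energy of partner A at B3LYP-D3(BJ)/def2-SVP in the gas phase, 3.2 kcal/mol, is smaller than that of partner B, 4.9 kcal/mol. Against that cost stands an electronic interaction energy of -11.9 kcal/mol between the two distorted partners at the transition state at B3LYP-D3(BJ)/def2-SVP in the gas phase. Among the frontier orbitals, the calculation places the HOMO of partner A at -4.2 eV at B3LYP-D3(BJ)/def2-SVP and the LUMO of partner B at 0.5 eV at B3LYP-D3(BJ)/def2-SVP. The opposite pairing starts from the HOMO of partner B at -7.9 eV at B3LYP-D3(BJ)/def2-SVP and ends at the LUMO of partner A at 0.0 eV at B3LYP-D3(BJ)/def2-SVP. The gap from the HOMO of partner A to the LUMO of partner B at B3LYP-D3(BJ)/def2-SVP, 4.7 eV, is smaller than the gap from the HOMO of partner B to the LUMO of partner A at B3LYP-D3(BJ)/def2-SVP, 7.9 eV.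

Charges and bond orders enter next, and the charges are IAO charges and the bond orders are of Wiberg's kind, in the IAO basis, at B3LYP-D3(BJ)/def2-SVP. Partner A has given up 0.13 e of charge at the transition state, and partner B has taken up 0.13 e of charge at the transition state. One terminus of the dipole has a charge of -0.37 e on C8 at the reactant end of the path, set beside a charge of -0.31 e on C8 at the transition state. The other terminus has a charge of -0.38 e on C3 at the reactant end of the path, set beside a charge of -0.33 e on C3 at the transition state. One alkyne carbon has a charge of -0.21 e on C4 at the reactant end of the path, set beside a charge of -0.24 e on C4 at the transition state. The other alkyne carbon has a charge of -0.04 e on C9 at the reactant end of the path, set beside a charge of -0.07 e on C9 at the transition state.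

The geometry of the saddle point comes next. One new bond of the ring has C8-C4 at 1.50 Å at the product end of the path and C8-C4 at 2.55 Å at the transition state. The forecast of 2.22 Å for C8-C4 came out 0.33 Å too short. The other new bond of the ring has C3-C9 at 1.51 Å at the product end of the path and C3-C9 at 2.57 Å at the transition state. The forecast of 2.30 Å for C3-C9 came out 0.27 Å too short.

The bond orders describe the same structure in another way. The two forming bonds have a C8-C4 bond order of 0.19 and a C3-C9 bond order of 0.17. The bonds already present in the two molecules have a C8-N6 bond order of 1.37, a C4-C9 bond order of 2.68 and an N6-C3 bond order of 1.35. C8-C4 has covered 16% of the way to its product bond order, and C3-C9 has covered 14% of the way to its product bond order. C8-C4 and C3-C9 are about equally far along at the transition state. Along the path C8-C4 and C3-C9 change together, and the path has a single stage. On average the two forming bonds stand at 15% of their change in bond order at the transition state. On where the saddle point stands along the path, the blind forecast that the transition state would be early holds: the transition state is early.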